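`C[C:7]1=[CH:11][C@H:10]2[C:6](=O)[O:3][C@@H:5]1[CH:4]=[C:9]2C(F)(F)F`

Start with the bonds: what has to happen to C10-C6 and C5-O3? Read the step as drawn: `C[C:7]1=[CH:11][C@H:10]2[C:6](=O)[O:3][C@@H:5]1[CH:4]=[C:9]2C(F)(F)F>>C[c:7]1[cH:11][cH:10][c:9](C(F)(F)F)[cH:4][cH:5]1.O=[C:6]=[O:3]`. The step drawn here, read from left to right, is a retro-Diels-Alder loss of carbon dioxide from the bicyclic adduct of a 2-pyrone and an alkyne. What do you have on the left? You have one molecule with two bridgehead atoms, C10 and C5, each bearing one hydrogen. Three bridges join them. In the lactone bridge, C6 is bonded to C10, O3 is bonded to C5, and C6 also carries a carbonyl oxygen. The second bridge is the double bond between C11 and C7, with a methyl group on C7, the end bonded to C5. The third is the double bond between C4 and C9, with a trifluoromethyl group on C9, the end bonded to C10. Which bonds break? C10-C6 and C5-O3 break, and no bond is drawn forming between atoms that were apart. C6 and O3 leave as carbon dioxide, in which O3-C6 rises to a double bond. What is new on the other side? A benzene ring, in which C10 and C5 each now bear a hydrogen and two ring neighbours. On geometries from B3LYP-D3(BJ)/def2-SVP throughout: electronic energies in the gas phase, with barriers from the reactant at its lowest located minimum. 16.5 kcal/mol at B3LYP/def2-SVP, 16.1 kcal/mol at B3LYP-D3(BJ)/def2-SVP: this step's barrier moves by -0.4 kcal/mol between the two. That move has a median of -0.4 kcal/mol in its class (357 steps computed alike) and runs from -0.7 kcal/mol to -0.1 kcal/mol in eight of ten: this step lies inside that span. In eight of ten or more of these steps the class's median, added to the barrier at B3LYP/def2-SVP, gave the barrier at B3LYP-D3(BJ)/def2-SVP to within 0.3 kcal/mol: on a next step of the class computed alike allow for that much. This step itself: 16.5 kcal/mol at B3LYP/def2-SVP against 16.1 kcal/mol at B3LYP-D3(BJ)/def2-SVP, 0.4 kcal/mol apart; with the median added 16.1 kcal/mol, 0.0 kcal/mol apart: within the allowance. This step is itself among the 357 steps counted.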